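`N=[C:5]=[NH:1].C=[C:2]=[CH:6][OH:9]`

Six atoms make up the ring of reacting atoms at the saddle point: N1, C5, C2, C6, O9 and H9. The step brings together `N=[C:5]=[NH:1]` and `C=[C:2]=[CH:6][OH:9]` and ends in `[H]/N=[C:5](\[C:2](=C)[CH:6]=[O:9])[NH2:1]`. In the reactants, C5 carries two cumulated double bonds to nitrogen, and C2 is the central carbon of an allene whose end C6 bears the hydroxyl group O9-H9. Two bonds form and one breaks. C5-C2 forms and joins the two molecules. N1-H9 forms while O9-H9 breaks, so the hydrogen passes from oxygen to nitrogen. Around the ring the remaining bonds adjust: C2-C6 drops to a single bond, C6-O9 rises to a double bond, and C5-N1 drops to a single bond. The second double bond at C5 and the methylene end on C2 stay as drawn, and the product is an amidine bearing a formyl-substituted vinyl group.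

How high is the saddle point of this step, and how much does the answer move with the level at which the energy is evaluated? A convention comes before any energy: barriers are counted from the separated molecules; unless something else is named they are given in electronic energy, in the gas phase, at B3LYP-D3(BJ)/def2-SVP. For the geometry's own level the calculation gives a barrier in electronic energy above the separated molecules at B3LYP-D3(BJ)/def2-SVP in the gas phase that comes to 7.9 kcal/mol. What does the barrier become once the level is changed and the optimised structures are kept? The result is a barrier in electronic energy above the separated molecules at B3LYP/def2-SVP//B3LYP-D3(BJ)/def2-SVP in the gas phase that comes to 13.2 kcal/mol; going from B3LYP-D3(BJ)/def2-SVP to B3LYP/def2-SVP//B3LYP-D3(BJ)/def2-SVP, in electronic energy in the gas phase, raises the barrier, counted from the separated molecules, by 5.4 kcal/mol. Two further energies were evaluated for this step. One of them yields a barrier in electronic energy above the separated molecules at M06-2X/def2-TZVP//B3LYP-D3(BJ)/def2-SVP in the gas phase that comes to 16.6 kcal/mol, and going from B3LYP-D3(BJ)/def2-SVP to M06-2X/def2-TZVP//B3LYP-D3(BJ)/def2-SVP, in electronic energy in the gas phase, raises the barrier, counted from the separated molecules, by 8.7 kcal/mol. The remaining evaluation puts the step at a barrier in electronic energy above the separated molecules at ωB97M-V/def2-TZVP//B3LYP-D3(BJ)/def2-SVP in the gas phase that comes to 16.5 kcal/mol. Against the starting value, going from B3LYP-D3(BJ)/def2-SVP to ωB97M-V/def2-TZVP//B3LYP-D3(BJ)/def2-SVP, in electronic energy in the gas phase, raises the barrier, counted from the separated molecules, by 8.7 kcal/mol.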